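Let us start with the bonds. In `N[C:2](=[CH2:6])/[CH:8]=[CH:3]\N` one new bond has to be made: C3-C6 forms, and with it the chain closes to `N[C:2]1=[CH:8][C@@H:3](N)[CH2:6]1`. Three bonds along the carbon chain change with it. C2-C6 drops to a single bond. C2-C8 rises to a double bond. C8-C3 drops to a single bond. You can read all of this off the two drawn structures. Both amino groups stay where they are, one on C2 and one on C3. How many atoms take part at the saddle point? Four: C2, C6, C3 and C8 form a ring of four reacting atoms there.

The saddle point and the minima on both sides of it were optimised at B3LYP-D3(BJ)/def2-SVP in the gas phase. Every other level you will meet today is a single point on those same structures. That leaves you with questions. How high is the climb to this saddle point? How does the number move when the level changes? Does the dispersion term matter for it?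

Before any energy, note the convention: energies are given in electronic energy at B3LYP-D3(BJ)/def2-SVP in the gas phase, unless something else is named, and a barrier is counted from the minimum at the reactant end of the path.

Now the barriers, functional by functional. The calculation finds that, with the saddle point and the minima on both sides kept as optimised at B3LYP-D3(BJ)/def2-SVP, the barrier in electronic energy above the minimum at the reactant end of the path in the gas phase comes to 54.6 kcal/mol at B3LYP/def2-SVP, 56.4 kcal/mol at M06-2X/def2-TZVP, 54.8 kcal/mol at ωB97M-V/def2-TZVP and 54.6 kcal/mol at B3LYP-D3(BJ)/def2-SVP.

What about the reaction energy? At the geometry's own level the calculation gives a reaction energy of 15.3 kcal/mol in electronic energy between the minima at the two ends of the path at B3LYP-D3(BJ)/def2-SVP in the gas phase. The version of that functional with the dispersion term left out gives a reaction energy of 14.8 kcal/mol in electronic energy between the minima at the two ends of the path at B3LYP/def2-SVP//B3LYP-D3(BJ)/def2-SVP in the gas phase. Next you have a reaction energy of 13.3 kcal/mol in electronic energy between the minima at the two ends of the path at M06-2X/def2-TZVP//B3LYP-D3(BJ)/def2-SVP in the gas phase. The remaining functional gives a reaction energy of 11.7 kcal/mol in electronic energy between the minima at the two ends of the path at ωB97M-V/def2-TZVP//B3LYP-D3(BJ)/def2-SVP in the gas phase.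

Then the shifts of the barrier against the geometry's own level, in the same order. As for dispersion, at B3LYP-D3(BJ)/def2-SVP, in electronic energy, the D3(BJ) dispersion term moves the barrier, counted from the minimum at the reactant end of the path, by 0.1 kcal/mol, which counts as about the same. For the next functional, going from B3LYP-D3(BJ)/def2-SVP to M06-2X/def2-TZVP//B3LYP-D3(BJ)/def2-SVP, in electronic energy in the gas phase, raises the barrier, counted from the minimum at the reactant end of the path, by 1.8 kcal/mol. For the remaining one, going from B3LYP-D3(BJ)/def2-SVP to ωB97M-V/def2-TZVP//B3LYP-D3(BJ)/def2-SVP, in electronic energy in the gas phase, moves the barrier, counted from the minimum at the reactant end of the path, by 0.2 kcal/mol, which counts as about the same.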